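Student: How can one saddle point have several barriers, and which number is "the barrier"?

Tutor: Let us begin with the molecules themselves: `COC(=O)[C:4]#[N+:8][N-:5]C.S=[C:3]=[N:7]c1ccccc1>>COC(=O)[c:4]1[n:8][n:5](C)[c:3](=S)[n:7]1-c1ccccc1`. On the left, C4 carries the methyl ester group and is triple-bonded to N8. N8 stands between C4 and N5, with the formal positive charge on N8 and the formal negative charge on N5, and N5 carries a methyl group. In the other partner, C3 carries the sulfur and N7 carries the phenyl ring. Two bonds form, C4-N7 and N5-C3. The product holds a new ring of five atoms, in the order C4, N8, N5, C3, N7, and every one of those groups stays on its atom. As drawn, from left to right, this step is a 1,3-dipolar cycloaddition of a nitrile imine to an isothiocyanate. This way round at the carbon-nitrogen double bond is one of several ways in which these two partners could add: at either double bond of the isothiocyanate group, and either way round at each; calculation alone does not settle which way such partners take in an experiment.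

Three questions are open. How high is the saddle point above the starting molecules? From which starting point do we count? What becomes of that number when the same structures are treated at other levels?

We need a convention before any number: barriers are counted from the separated molecules; unless something else is named they are given in electronic energy, in the gas phase, at ωB97M-V/def2-TZVP//B3LYP-D3(BJ)/def2-SVP. For this saddle point the calculation gives a barrier of 13.0 kcal/mol at ωB97M-V/def2-TZVP//B3LYP-D3(BJ)/def2-SVP in the gas phase, in electronic energy, above the separated molecules.

Now the starting point. The two partners also form a complex at the reactant end of the path, and that minimum is a starting point of its own. The same saddle point also has a barrier of 17.8 kcal/mol at ωB97M-V/def2-TZVP//B3LYP-D3(BJ)/def2-SVP in the gas phase, in electronic energy, above the complex of the two partners. How far apart do the two zeros lie? Counted from the complex of the two partners the barrier in electronic energy at B3LYP-D3(BJ)/def2-SVP in the gas phase is 7.6 kcal/mol higher than counted from the separated molecules. One caution: in a basis of this size each partner borrows the other's basis functions once the two are close, which lowers the complex and the transition state by a few kcal/mol against the separated molecules (basis-set superposition).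

Now we turn to the level of theory. The saddle point and the minima stay as they are, and only the method applied to them changes. The barrier in electronic energy above the separated molecules in the gas phase, always with the saddle point and the minima on both sides as optimised at B3LYP-D3(BJ)/def2-SVP, comes to 8.2 kcal/mol at B3LYP-D3(BJ)/def2-SVP, 11.3 kcal/mol at M06-2X/6-31G(d), 13.5 kcal/mol at ωB97X-D/6-311+G(d,p), 16.0 kcal/mol at ωB97X-D/def2-TZVP and 13.0 kcal/mol at ωB97M-V/def2-TZVP. Let us set three of these against the geometry's own level, one at a time. From B3LYP-D3(BJ)/def2-SVP to M06-2X/6-31G(d)//B3LYP-D3(BJ)/def2-SVP the barrier, counted from the separated molecules, rises by 3.1 kcal/mol; both barriers are in electronic energy in the gas phase. Next, from B3LYP-D3(BJ)/def2-SVP to ωB97X-D/6-311+G(d,p)//B3LYP-D3(BJ)/def2-SVP the barrier, counted from the separated molecules, rises by 5.3 kcal/mol; both barriers are in electronic energy in the gas phase. Finally, from B3LYP-D3(BJ)/def2-SVP to ωB97X-D/def2-TZVP//B3LYP-D3(BJ)/def2-SVP the barrier, counted from the separated molecules, rises by 7.8 kcal/mol; both barriers are in electronic energy in the gas phase.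

And where does the step lead? The step has a -66.4 kcal/mol reaction energy at B3LYP-D3(BJ)/def2-SVP in the gas phase, in electronic energy, between the minima at the two ends of the path. The path ends with a -75.2 kcal/mol reaction energy at ωB97M-V/def2-TZVP//B3LYP-D3(BJ)/def2-SVP in the gas phase, in electronic energy, between the minima at the two ends of the path.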